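Which bonds change when two molecules of this isopropyl-substituted ketene join, and how high is the barrier to it?

Start with the groups at the reacting atoms, as drawn: `CC(C)[CH:4]=[C:6]=O.CC(C)[CH:2]=[C:5]=O>>CC(C)[C@@H:4]1[C:6](=O)[C@@H:2](C(C)C)[C:5]1=O`. The step drawn here, read from left to right, is a [2+2] cycloaddition of two ketenes to a cyclobutane-1,3-dione.

The two reactants are the same compound, `CC(C)C=C=O`, and the labels tell the two molecules apart: `CC(C)[CH:4]=[C:6]=O` and `CC(C)[CH:2]=[C:5]=O`. In one molecule, C4 carries an isopropyl group and one hydrogen, and it is double-bonded to C6. C6 is bonded only to C4 and to an oxygen, and it holds that oxygen by a double bond as well, so two double bonds meet at C6. The other molecule has the same arrangement: C2 bears the isopropyl group and a hydrogen, and C5 stands between C2 and the oxygen. Each molecule therefore offers one substituted carbon, C4 or C2, and one carbonyl carbon, C6 or C5, which bears no group beyond its oxygen.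

Now the changes. Two bonds form, and each joins the substituted carbon of one molecule to the carbonyl carbon of the other: C4-C5 forms and C6-C2 forms. Within each molecule the carbon-carbon double bond is lost: C4-C6 drops to a single bond and C2-C5 drops to a single bond. The carbon-oxygen double bonds at C6 and C5 stand in the drawn product as they stood in the reactants, and no hydrogen moves.

The product, `CC(C)[C@H:4]1[C:5](=O)[C@H:2](C(C)C)[C:6]1=O`, has a new four-membered ring of carbon atoms, running C4, C6, C2, C5, in which the two carbonyl carbons alternate with the two carbons that each bear an isopropyl group and a hydrogen.

In this class two molecules meet at the saddle point; level, geometries and harmonic frequencies: B3LYP-D3(BJ)/def2-SVP; ideal gases, 298.15 K, 1 atm each; barriers count from the separated molecules. Added here are the changes in zero-point energy and thermal enthalpy and the entropy term, which is minus the temperature times the change in entropy. A correction of +13.7 kcal/mol leads from 12.8 kcal/mol in electronic energy to 26.5 kcal/mol in free energy. By itself the entropy term is +12.9 kcal/mol: two molecules that moved freely are one unit at the saddle point, and that motion is now vibration. In the 99 reactions counted for this class the median correction is +13.8 kcal/mol, four in five from +12.9 kcal/mol to +14.7 kcal/mol; here it lies inside that range. Adding 13.8 kcal/mol to the electronic barrier of each of these reactions gave the one in free energy to within 0.9 kcal/mol in at least four cases in five: the margin to keep. Here: 12.8 kcal/mol plus 13.8 kcal/mol makes 26.6 kcal/mol, against 26.5 kcal/mol computed: 0.1 kcal/mol apart, inside the margin.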